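Bonds to make and break, read by label off `C[N-:3][N+:6]#[C:1]C(F)(F)F.CO[C@@H](C)[CH:2]=[O:9]>>CO[C@@H](C)[C@H:2]1[N:3](C)[N:6]=[C:1](C(F)(F)F)[O:9]1`.

The step drawn here, read from left to right, is a 1,3-dipolar cycloaddition of a nitrile imine to a carbonyl group.

To make: C1-O9 and N3-C2. To break outright: none as drawn. The nitrile imine `C[N-:3][N+:6]#[C:1]C(F)(F)F` is a chain of three heavy atoms. N3 carries the formal negative charge and a methyl group, N6 carries the formal positive charge and a triple bond to C1, and C1 carries the trifluoromethyl group. The aldehyde `CO[C@@H](C)[CH:2]=[O:9]` has C2 as its carbonyl carbon, with one hydrogen and a double bond to O9. C2 is also joined to a stereocentre holding a methoxy group, a methyl group and a hydrogen. In the product `CO[C@@H](C)[C@@H:2]1[O:9][C:1](C(F)(F)F)=[N:6][N:3]1C`, O9-C2 drops to a single bond and C1-N6 is drawn as a double bond in place of the triple one. The formal charges are gone, and a five-membered ring of C2, N3, N6, C1 and O9 stands in the drawing. C2 is a new stereocentre, bearing its hydrogen, O9, N3 and the side chain.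

Barriers are heights above the separated molecules; every barrier here is an electronic energy at B3LYP-D3(BJ)/def2-SVP; no structure was relaxed in a solvent model: each such model acts on the gas-phase geometries as they are. For this step the calculation gives a barrier of 3.5 kcal/mol in the gas phase and of 5.9 kcal/mol in a conductor-like polarizable continuum model of acetonitrile, and the shift is +2.4 kcal/mol. Across the 54 steps counted in this class, a median shift of +2.9 kcal/mol is found, and a span of +1.8 kcal/mol to +4.0 kcal/mol for eight of ten; this step is one of the counted; it lies within that span. As for a further step of this class, add 2.9 kcal/mol to its barrier in the gas phase to estimate the one in the conductor-like model of acetonitrile, the margin being 1.1 kcal/mol (so far does the span reach from its median); the margin tells how well the one medium's barrier can stand in for the other's, nothing on the continuum model's accuracy. Worked through for this step, 3.5 kcal/mol plus 2.9 kcal/mol equals 6.4 kcal/mol; in the conductor-like model of acetonitrile the calculation finds 5.9 kcal/mol; the two lie 0.5 kcal/mol apart, inside the margin; had nothing been added, 2.4 kcal/mol would lie between the two.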